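Let us start at the board with the groups that sit on the reacting atoms. In `CC(=O)[N-:2][N+:6](C)=[CH2:5]`, N2 carries the acetyl group and a formal negative charge. Its neighbour N6 carries a methyl group and a formal positive charge, and N6 is double-bonded to the methylene end, C5. In `C[C:9]#[C:1]Br`, a triple bond joins C9 and C1. C9 carries a methyl group and C1 carries the bromine.

We have two ends on one molecule and two ends on the other, and that gives us a fork. On the path we call bromo-bearing carbon at nitrogen, C5-C9 forms and N2-C1 forms, and we arrive at `CC(=O)[N:2]1[C:1](Br)=[C:9](C)[CH2:5][N:6]1C`. On the path we call bromo-bearing carbon at carbon, C5-C1 forms and N2-C9 forms, and we arrive at `CC(=O)[N:2]1[C:9](C)=[C:1](Br)[CH2:5][N:6]1C`. Each product as drawn has a five-membered ring. On both paths C5-N6 drops to a single bond, and the triple bond between C9 and C1 becomes a double bond.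

Which pairing should the structures pick? The forecaster reasoned that the acetyl group would draw the negative charge of N2 into the carbonyl. It expected that C5 would lead the bond formation. It assumed, probably mistakenly, that the methyl group on C9 should raise the density at that carbon and that bromine should leave C1 with the more positive partial charge; a methyl group usually pushes the π density towards the far carbon, here C1. The forecaster expected that the bromo-bearing carbon at carbon path would have the lower barrier. It thought that the polarization of the triple bond would be weak, and it guessed a figure for the gap from that.

Unless something else is named, an energy here is an electronic energy at ωB97M-V/def2-TZVP on geometries from B3LYP-D3(BJ)/def2-SVP in the gas phase, and a barrier is counted from the separated molecules. On the order of the two paths, the blind forecast that the bromo-bearing carbon at carbon path would have the lower barrier holds: the barrier in electronic energy above the separated molecules at ωB97M-V/def2-TZVP//B3LYP-D3(BJ)/def2-SVP in the gas phase on the bromo-bearing carbon at nitrogen path, 13.0 kcal/mol, is higher than that on the bromo-bearing carbon at carbon path, 11.3 kcal/mol. The blind forecast of 1.5 kcal/mol for the gap by which the bromo-bearing carbon at carbon path would lie below the other, both barriers taken in electronic energy above the separated molecules at ωB97M-V/def2-TZVP//B3LYP-D3(BJ)/def2-SVP in the gas phase, came out 0.2 kcal/mol too small, which counts as a hit.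

Now we walk along each path to its saddle point. Bond orders are Wiberg bond orders in the IAO basis, at B3LYP-D3(BJ)/def2-SVP. The optimised structure on the path with bromine at nitrogen has C5-C9 at 2.22 Å and N2-C1 at 2.46 Å at the transition state of the bromo-bearing carbon at nitrogen path. C5-C9 has covered 31% of the way to its product bond order, and N2-C1 has covered 18% of the way to its product bond order.

We turn to the other pairing and draw its saddle point. There the calculation has C5-C1 at 2.17 Å and N2-C9 at 2.55 Å at the transition state of the bromo-bearing carbon at carbon path. C5-C1 has covered 32% of the way to its product bond order, and N2-C9 has covered 16% of the way to its product bond order.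

Where do these two structures stand along the way from the separated molecules to the ring? The transition state is early in both paths.

And what about the products at the end of each path? The reaction energy in electronic energy between the separate, relaxed molecules of the two sides at ωB97M-V/def2-TZVP//B3LYP-D3(BJ)/def2-SVP in the gas phase on the bromo-bearing carbon at carbon path, -68.3 kcal/mol, is lower than that on the bromo-bearing carbon at nitrogen path, -63.4 kcal/mol.

Setting the two saddle points side by side, the bromo-bearing carbon at carbon path is favoured over the bromo-bearing carbon at nitrogen path, of the paths computed. In the calculation, the barrier in electronic energy above the separated molecules at ωB97M-V/def2-TZVP//B3LYP-D3(BJ)/def2-SVP in the gas phase of the bromo-bearing carbon at carbon path lies 1.7 kcal/mol below that of the bromo-bearing carbon at nitrogen path. On the board beside them goes a second pair of numbers, where the barrier in electronic energy above the separated molecules at B3LYP-D3(BJ)/def2-SVP in the gas phase on the bromo-bearing carbon at nitrogen path, 8.6 kcal/mol, is higher than that on the bromo-bearing carbon at carbon path, 6.6 kcal/mol.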